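The bonds to be made and broken can be read from the reaction as drawn, `C[CH2:5][C@H:7](CCC#N)[N+:1](C)(C)[O-:8]>>C/[CH:5]=[CH:7]\CCC#N.C[N:1](C)[OH:8]`. H5-O8 forms, H5-C5 breaks and C7-N1 breaks. Two bonds are lost and one is made, and C5-C7 rises to a double bond. O8 carries the negative formal charge and N1 the positive one. N1 bears two methyl groups, C5 bears one methyl group, and C7 bears the chain that ends in the cyano group. The drawn products are the alkene `C/[CH:5]=[CH:7]\CCC#N` and `C[N:1](C)[OH:8]`, in which O8 carries the former H5 and N1 keeps its two methyl groups.

The step drawn here, read from left to right, is a Cope elimination.

At what level was this step located? The saddle point and the minima on both sides were optimised at B3LYP-D3(BJ)/def2-SVP, and each other level is a single point on those geometries. The level is B3LYP-D3(BJ)/def2-SVP in the gas phase, the energies are given in electronic energy and a barrier is counted from the reactant at its lowest located minimum, unless something else is named.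

Three questions are now open. What does each other level do to the barrier? How high is the barrier at each level? And what reaction energy does each level give?

Take the shifts, beginning with B3LYP/6-31G(d). With B3LYP-D3(BJ)/def2-SVP as the reference, B3LYP/6-31G(d)//B3LYP-D3(BJ)/def2-SVP gives a barrier, counted from the reactant at its lowest located minimum, that is 4.3 kcal/mol higher, in electronic energy in the gas phase.

What of a second functional, at ωB97X-D/def2-SVP? With B3LYP-D3(BJ)/def2-SVP as the reference, ωB97X-D/def2-SVP//B3LYP-D3(BJ)/def2-SVP gives a barrier, counted from the reactant at its lowest located minimum, that is 5.3 kcal/mol higher, in electronic energy in the gas phase.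

Same functional, other basis set: what does ωB97X-D/6-311+G(d,p) do? With B3LYP-D3(BJ)/def2-SVP as the reference, ωB97X-D/6-311+G(d,p)//B3LYP-D3(BJ)/def2-SVP gives a barrier, counted from the reactant at its lowest located minimum, that is 9.3 kcal/mol higher, in electronic energy in the gas phase.

How high, then, are the barriers themselves, taken in the same order? In the calculation the step faces an 18.4 kcal/mol barrier in electronic energy above the reactant at its lowest located minimum at B3LYP-D3(BJ)/def2-SVP in the gas phase. Next comes a 22.7 kcal/mol barrier in electronic energy above the reactant at its lowest located minimum at B3LYP/6-31G(d)//B3LYP-D3(BJ)/def2-SVP in the gas phase. The third value is a 23.7 kcal/mol barrier in electronic energy above the reactant at its lowest located minimum at ωB97X-D/def2-SVP//B3LYP-D3(BJ)/def2-SVP in the gas phase. The fourth is a 27.7 kcal/mol barrier in electronic energy above the reactant at its lowest located minimum at ωB97X-D/6-311+G(d,p)//B3LYP-D3(BJ)/def2-SVP in the gas phase.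

What lies between the two ends of the step, once the alkene and the second product have parted? The computed starting point is a reaction energy of 4.7 kcal/mol in electronic energy between the separate, relaxed molecules of the two sides at B3LYP-D3(BJ)/def2-SVP in the gas phase. Next comes a reaction energy of 0.5 kcal/mol in electronic energy between the separate, relaxed molecules of the two sides at B3LYP/6-31G(d)//B3LYP-D3(BJ)/def2-SVP in the gas phase. The third value is a reaction energy of 6.6 kcal/mol in electronic energy between the separate, relaxed molecules of the two sides at ωB97X-D/def2-SVP//B3LYP-D3(BJ)/def2-SVP in the gas phase. The fourth is a reaction energy of 6.3 kcal/mol in electronic energy between the separate, relaxed molecules of the two sides at ωB97X-D/6-311+G(d,p)//B3LYP-D3(BJ)/def2-SVP in the gas phase.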